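`C[CH:9](C)[CH2:6][NH:1][CH:2](N)[OH:5]`

Let us start with the bonds. C9-H5 forms. O5-H5 breaks, C2-N1 breaks, and C9-C6 breaks. Alongside these, C2-O5 rises to a double bond and C6-N1 rises to a double bond. We write the starting molecule as `C[CH:9](C)[CH2:6][NH:1][CH:2](N)[OH:5]`, and we follow the labels round. H5 sits on O5, O5 on C2, C2 on N1, N1 on C6, and C6 on C9, the carbon that carries the two methyl groups. H5 travels from O5 to C9, and the chain comes apart into three molecules: `N[CH:2]=[O:5]`, `C[CH2:9]C` and `[CH2:6]=[NH:1]`. At the saddle point the reacting atoms form a ring of six atoms, namely H5, O5, C2, N1, C6 and C9.

The geometries we have on the board, the saddle point and the minima on either side of it, were optimised at B3LYP-D3(BJ)/def2-SVP, and every other level is a single point on them. That leaves us with questions. How high is the barrier for cutting three bonds and making one in a single step? What do the other levels give for the same saddle point? How do the three fragments compare in energy with the intact chain?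

Before we write an energy down, the convention: what follows is electronic energy at B3LYP-D3(BJ)/def2-SVP in the gas phase wherever nothing else is named, with each barrier counted from the minimum at the reactant end of the path.

We take the barriers as a group, and with the saddle point and the minima on both sides kept as optimised at B3LYP-D3(BJ)/def2-SVP, the barrier in electronic energy above the minimum at the reactant end of the path in the gas phase comes to 65.6 kcal/mol at B3LYP-D3(BJ)/def2-SVP, 71.1 kcal/mol at M06-2X/def2-TZVP and 70.7 kcal/mol at ωB97M-V/def2-TZVP.

Next, the two ends of the path. At the geometry's own level we have a reaction energy in electronic energy between the minima at the two ends of the path at B3LYP-D3(BJ)/def2-SVP in the gas phase that comes to 6.6 kcal/mol. The next level yields a reaction energy in electronic energy between the minima at the two ends of the path at M06-2X/def2-TZVP//B3LYP-D3(BJ)/def2-SVP in the gas phase that comes to 12.6 kcal/mol. The third one comes with a reaction energy in electronic energy between the minima at the two ends of the path at ωB97M-V/def2-TZVP//B3LYP-D3(BJ)/def2-SVP in the gas phase that comes to 10.1 kcal/mol.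

Now the shifts against the geometry's own level, in that same order of names. For one of them, in electronic energy in the gas phase, the change from B3LYP-D3(BJ)/def2-SVP to M06-2X/def2-TZVP//B3LYP-D3(BJ)/def2-SVP raises the barrier, counted from the minimum at the reactant end of the path, by 5.5 kcal/mol. For the other, in electronic energy in the gas phase, the change from B3LYP-D3(BJ)/def2-SVP to ωB97M-V/def2-TZVP//B3LYP-D3(BJ)/def2-SVP raises the barrier, counted from the minimum at the reactant end of the path, by 5.1 kcal/mol.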